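Look at the board: `C1[C@H]2O[C@H:6]2[C@H:7]1[OH:4]>>C([C@H]1O[CH2:6]1)[CH:7]=[O:4]` is the first reaction, and `C[CH:1]([N:5](N)[O:8]N)[CH3:11]>>C[C@H:1]([O:8]N)[N:5](N)[CH3:11]` is the second reaction. Take them one at a time, and read each drawing from left to right before you think about anything else.

Start with the first reaction. What goes in? A bicyclic alcohol: a ring of four carbons with an epoxide fused along one edge. Walk round the carbon ring and you meet C6, then C7, then an unlabelled methylene, then an unlabelled epoxide carbon that closes back onto C6. The epoxide oxygen bridges that unlabelled carbon and C6, so those two carbons stand in both rings. C7 carries the hydroxyl group, O4 with its hydrogen H4. All the other hydrogens sit on the ring carbons.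

Now read the right side. O4-H4 breaks, and C6-H4 forms in the same step, so H4 passes from oxygen to carbon. C7-C6 breaks, and that opens the ring of four carbons. O4-C7 rises to a double bond, and C7 ends as the carbon of an aldehyde group. The epoxide comes through intact: its oxygen still bridges the same two carbons, and C6 is now its methylene end. What you have at the end is an epoxide with a short side chain, the old ring methylene leading to the aldehyde group. The hydroxyl group is gone, the ring of four carbons is gone, and a carbonyl group stands there that the left side did not have. The reacting atoms form a ring of four atoms at the saddle point: C6, C7, O4 and H4.

The level is ωB97M-V/def2-TZVP on geometries from B3LYP-D3(BJ)/def2-SVP in the gas phase throughout; each barrier is counted from the minimum at the reactant end of the path. Zero-point and thermal terms come from a frequency calculation at B3LYP-D3(BJ)/def2-SVP, at 298.15 K. The barrier of the first reaction, kind by kind, in kcal/mol: 77.3 (electronic energy), 72.0 (with zero-point energy), 72.2 (enthalpy), 71.8 (free energy, harmonic, 1 atm), 71.8 (free energy, low modes after Grimme, 1 M).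

Turn to the second reaction, and the drawing holds an open chain with no ring in it. What goes in there? An isopropyl group on N5, with C1 as its middle carbon and C11 as one of its two methyl groups. N5 also bears an amino group and O8, and O8 carries an amino group of its own. The hydrogens sit on the methyl groups, on C1 and on the two amino groups; N5 and O8 bear none.

Two bonds form and two break, and a hydrogen is in none of them. C1-C11 breaks and C11-N5 forms, so the methyl group of C11 passes from carbon to nitrogen. N5-O8 breaks and C1-O8 forms, so O8 with its amino group passes from nitrogen to carbon. The two groups trade places across the carbon-nitrogen bond between them, and that bond stays. At the end C1 bears a methyl group, its hydrogen, N5 and O8, four different groups, and the right side is drawn with a defined stereocentre there. N5 now carries a methyl group beside its amino group. Here too the reacting atoms form a ring of four atoms at the saddle point: C1, C11, N5 and O8.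

The barrier of the second reaction, kind by kind, in kcal/mol: 77.5 (electronic energy), 73.6 (with zero-point energy), 73.9 (enthalpy), 73.4 (free energy, harmonic, 1 atm), 73.2 (free energy, low modes after Grimme, 1 M).

Lay the opening carbon ring of the first reaction beside the trading groups of the second reaction: in the first reaction a hydrogen is among the atoms whose bonds form or break, in the second reaction none is; both start from one molecule and end as one; the two are paired because their electronic barriers lie within 5.0 kcal/mol, their heavy atoms within three, they share no molecule and are not of one class.

The drawings part in plenty of other ways. Nitrogen stands in the second drawing alone, and a carbonyl group appears at the end of the first drawing alone. In the first reaction a carbon-carbon bond breaks and no new bond joins two heavy atoms. In the second reaction a carbon-carbon bond and a nitrogen-oxygen bond break, and a carbon-nitrogen bond and a carbon-oxygen bond form. Each drawing, read from left to right, keeps its heavy atoms and rearranges them.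

Moving the standard state from 1 atm to 1 M leaves both free-energy barriers as they are: in each reaction one species goes in and one saddle point comes out. Apart from the standard state, the last step moves the first reaction's barrier by about 0.0 and the second's by about -0.1 kcal/mol: the low modes' treatment after Grimme.

The two barriers, within 1.0 kcal/mol of each other in electronic energy, lie 1.4 kcal/mol apart in free energy (low modes after Grimme, 1 M), the second reaction's the higher. Zero-point energy changes the first reaction's barrier less the second's by -1.4, the step to enthalpy by -0.1, the step to free energy by +0.1 and the last step by +0.2 kcal/mol: -1.2 kcal/mol in all, from -0.2 kcal/mol in electronic energy to -1.4 kcal/mol in free energy (low modes after Grimme, 1 M); a plus raises the first reaction's barrier against the second's. No other step moves the gap as far as zero-point energy does; among pairs of this kind (a hydrogen at the changing bonds in one reaction alone; both from one molecule to one) chosen as this one is, computed alike, in which one step leads at all, it is that step in 74 of every 100. With zero-point energy the first reaction's barrier changes by -5.3 and the second reaction's by -3.9 kcal/mol: the lower step is the first reaction's.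

Back in the drawing of the fused rings, O4-H4 is the hydroxyl bond, and it sits on the ring carbon C7 next to C6.

Counted off the drawings, the first reaction has six bonds to hydrogen at its start and the second eleven. The first reaction has six modes above 2,500 cm-1 in the reactant and five at the saddle point; the second has eleven and eleven; in both the first count equals the number of bonds to hydrogen atoms; O4-H4, the one bond to hydrogen that breaks in the first reaction, stands beside one such mode that is missing at its saddle point; the second reaction has no bond to hydrogen that breaks and keeps every such mode. Of the two zero-point steps the modes above 2,500 cm-1 give -5.7 in the first reaction and -0.7 kcal/mol in the second, the lower in the first reaction; all other modes together give +0.4 in the first and -3.2 kcal/mol in the second. The zero-point step is the lower where a hydrogen is among the atoms whose bonds form or break, as in 79 of 100 pairs of this kind; here every pair of the kind is counted, whichever step leads, and only the two zero-point steps are compared. Stretches of bonds to hydrogen make up the modes above 2,500 cm-1; the first reaction's saddle point has one such stretch fewer than the reactant, that of the bond to hydrogen that breaks, and that stretch's zero-point energy comes off the barrier; the modes above 2,500 cm-1 put 5.0 kcal/mol between the two zero-point steps, and all other modes together close 3.6 kcal/mol of that gap again.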